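Note to self, start from the drawing: in `C[N-:8][N+:6]#[C:9]C(F)(F)F.CN(C)[CH:1]=[CH2:5]>>CN(C)[C@H:1]1[C:9](C(F)(F)F)=[N:6][N:8](C)[CH2:5]1` a methyl group sits on N8, a trifluoromethyl group sits on C9, a dimethylamino group sits on C1, and C5 is a methylene end.

As drawn, from left to right, this step is a 1,3-dipolar cycloaddition of a nitrile imine to an alkene.

The nitrile imine is a three-atom chain, N8, N6 and C9, with a substituent at each end. N6 is the middle atom and bears no group of its own. It is drawn with a single bond to N8 and a triple bond to C9. The formal charges are negative on N8 and positive on N6, so the molecule is neutral overall. C9 has two neighbours as drawn, N6 and the carbon of the trifluoromethyl group.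

The alkene has its double bond between C1 and C5. C1 bears the dimethylamino nitrogen and one hydrogen, and C5 bears two hydrogens. The dimethylamino nitrogen is attached to the reacting pair but is itself a spectator here, with both of its methyl groups untouched.

Now the pairing, read from the labels. C9 bonds to C1, the carbon with the dimethylamino group, and N8 bonds to the methylene end, C5. So two bonds form: C9-C1 and N8-C5. C9-N6 goes from a triple to a double bond, and C1-C5 drops to a single bond. Nothing breaks as drawn, and no bond to a methyl group, a fluorine or a hydrogen changes.

New in the product is a five-membered ring running N8, N6, C9, C1, C5 and back to N8, drawn without formal charges. In it C9 bears the trifluoromethyl group, N8 the methyl group, and C1, now a stereocentre drawn as one configuration, the dimethylamino group and its hydrogen.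

Counted from the separated molecules; in this class two molecules meet at the saddle point; all at B3LYP-D3(BJ)/def2-SVP, geometries and harmonic frequencies too, as ideal gases at 298.15 K and 1 atm each. A Gibbs free energy of activation adds to the electronic barrier the changes in zero-point energy, thermal enthalpy and, times minus the temperature, entropy. 2.2 kcal/mol in electronic energy, 16.1 kcal/mol in free energy: a correction of +13.9 kcal/mol. Two molecules become one unit at the saddle point, so free motion turns into vibration: the entropy term alone comes to +13.4 kcal/mol. 176 reactions of the class are counted: their median correction is +13.2 kcal/mol, and four of five run from +12.5 kcal/mol to +14.3 kcal/mol; here it lies inside that range. Adding 13.2 kcal/mol to the electronic barrier of each of these reactions gave the one in free energy to within 1.1 kcal/mol in at least four cases in five: the margin to keep. This reaction's own sum, 15.4 kcal/mol, misses the computed 16.1 kcal/mol by 0.7 kcal/mol: inside the margin.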